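What sits on the reacting atoms in `C/[N:6]=[N+:5](\C)[N-:8]C1CC1.C1C[CH:7]=[CH:4]O1>>C[N:6]1[N:5](C)[N:8](C2CC2)[C@@H:4]2OCC[C@H:7]12`? On the left, the azimine `C/[N:6]=[N+:5](\C)[N-:8]C1CC1` carries a methyl group on N6, a methyl group on N5 and a cyclopropyl group on N8. Its partner, the alkene `[CH:7]1=[CH:4]OCC1`, has a double bond between C4 and C7. C4 bears the ring oxygen and one hydrogen, and C7 bears a ring methylene group and one hydrogen. The ring of this alkene has five atoms: C4, C7, two methylene carbons and the oxygen.

The step drawn here, read from left to right, is a 1,3-dipolar cycloaddition of an azimine to an alkene.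

Where do the formal charges stand? In the azimine, N5 carries the plus charge and N8 the minus charge. N5 is joined to N6 by a double bond and to N8 by a single bond. The right side, `CN1[C@H]2CCO[C@H]2N(C2CC2)N1C`, carries no formal charge.

Which bonds are new, and which are gone? N6-C7 forms and N8-C4 forms. N6-N5 drops to a single bond, and C7-C4 drops to a single bond. No pair of bonded atoms comes apart.

What ring results? N6, N5, N8, C4 and C7 make a new five-membered ring, which shares the C7-C4 bond with the oxygen ring.

Each reaction energy is taken between the separate, relaxed molecules of the two sides; both levels are run on one set of geometries, from B3LYP-D3(BJ)/def2-SVP; the energies are electronic, in the gas phase. This step's reaction energy reads -50.4 kcal/mol at B3LYP-D3(BJ)/def2-SVP and -53.0 kcal/mol at ωB97M-V/def2-TZVP; that is a shift of -2.6 kcal/mol. For this class (232 counted steps), the same change of level shifts the reaction energy by -1.5 kcal/mol in the median, by -2.9 kcal/mol to -0.2 kcal/mol in eight of ten; among those counted, this step lies inside that span. On a further step of the class, the class's rule gives its reaction energy at ωB97M-V/def2-TZVP as the one at B3LYP-D3(BJ)/def2-SVP less 1.5 kcal/mol, allowing 1.4 kcal/mol (how far the span above reaches from its median); that margin is on the change of level alone. Worked on this step, -50.4 kcal/mol less 1.5 kcal/mol makes -51.9 kcal/mol; at ωB97M-V/def2-TZVP the calculation gives -53.0 kcal/mol, a gap of 1.1 kcal/mol, inside the margin.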